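In `C1CC1C[CH2:3][N+:7]#[C-:5]>>C1CC1C[CH2:3][C:5]#[N:7]` one bond has to be made, C3-C5, and one has to be broken, C3-N7. The step drawn here, read from left to right, is a rearrangement of an isocyanide to a nitrile.

The reactant has three parts. At one end is a ring of three carbon atoms, a cyclopropane ring, carrying a single substituent. That substituent is a chain of two methylene groups. At the other end of the chain sits the isocyanide group. C3 is the methylene carbon bonded to N7, and it carries two hydrogens. Its other neighbour is the second methylene carbon, the one attached to the ring. N7 is bonded to two atoms, C3 and C5, and it carries the formal positive charge. C5 is bonded to N7 alone, bears no hydrogen, and carries the formal negative charge. N7 and C5 are joined by a triple bond. The group is tied to the chain through its nitrogen, and its carbon is the open end of the molecule.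

Three labelled atoms take part: C3, C5 and N7. The ring, the second methylene carbon and the two hydrogens on C3 are drawn alike on both sides of the arrow. Reactant and product have the same atoms, so nothing enters or leaves.

The new bond in the product is C3-C5. C5 now bears C3 and its triple bond to N7, N7 bears that triple bond alone, and both formal charges are gone. The chain now ends in a cyano group, attached through its carbon.

Both barriers are electronic energies in the gas phase, counted from the reactant at its lowest located minimum, on geometries from B3LYP-D3(BJ)/def2-SVP.

This step's barrier is 43.5 kcal/mol at B3LYP/def2-SVP and 43.8 kcal/mol at B3LYP-D3(BJ)/def2-SVP: it moves by +0.3 kcal/mol.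

For that change the class's median is +0.2 kcal/mol over 192 steps computed alike; eight of ten lie between -0.1 kcal/mol and +0.4 kcal/mol; this step lies inside that span.

A small median move, +0.2 kcal/mol: on a next step of this class computed alike allow for 0.3 kcal/mol around the barrier at B3LYP/def2-SVP with the median added: so near the sum came to the barrier at B3LYP-D3(BJ)/def2-SVP in eight of ten or more of these steps.

On this step itself 43.5 kcal/mol with the median added gives 43.7 kcal/mol, 0.1 kcal/mol from the 43.8 kcal/mol at B3LYP-D3(BJ)/def2-SVP: within that allowance.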